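What sits on the reacting atoms? The reactant is a five-membered ring, `[O:2]=[C:9]1[O:7][C:6](c2ccc(F)cc2)=[C:1](Cl)[C:5]1=[O:10]`. In it, C6 carries a fluorophenyl group and C1 carries a chlorine. C5 bears the carbonyl oxygen O10, and C9 bears the carbonyl oxygen O2. The ring oxygen O7 links C9 to C6. The step as drawn is `Fc1ccc([C:6]2=[C:1](Cl)[C:5](=[O:10])[C:9](=[O:2])[O:7]2)cc1>>[O+:2]#[C-:9].Fc1ccc([C:6](=[O:7])[C:1](Cl)=[C:5]=[O:10])cc1`. The step drawn here, read from left to right, is a loss of carbon monoxide from a furan-2,3-dione to an alpha-oxoketene.

What has to change? The bonds O7-C9 and C9-C5 break, so C9 leaves with O2 as carbon monoxide. O7-C6 rises to a double bond, C1-C6 drops to a single bond, C1-C5 rises to a double bond, and C9-O2 rises to a triple bond.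

What could be expected from the structures alone? The forecaster reasoned that two adjacent carbonyls inside a small ring would make a poor arrangement. The forecaster argued that the bond between the two carbonyl carbons would be a weak point, and that electrons flowing round the ring should assist its cleavage. Both features should ease the climb. For the balance of the step, the forecaster reasoned that carbon monoxide and one new carbonyl would be gained as the ring opened. The forecaster expected the lost single bonds to leave the step uphill in electronic energy.

What does a height mean here? Unless something else is named, an energy here is an electronic energy at ωB97M-V/def2-TZVP on geometries from B3LYP-D3(BJ)/def2-SVP in the gas phase, and a barrier is counted from the reactant at its lowest located minimum.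

How high, then, is the saddle point? The calculation finds a barrier of 33.0 kcal/mol in electronic energy above the reactant at its lowest located minimum at ωB97M-V/def2-TZVP//B3LYP-D3(BJ)/def2-SVP in the gas phase. The blind forecast of 30.0 kcal/mol for the barrier in electronic energy above the reactant at its lowest located minimum at ωB97M-V/def2-TZVP//B3LYP-D3(BJ)/def2-SVP in the gas phase lies 3.0 kcal/mol under the calculated value.

Where the count begins is a choice too. Counting from the path's own end, the computed result is a barrier of 33.0 kcal/mol in electronic energy above the minimum at the reactant end of the path at ωB97M-V/def2-TZVP//B3LYP-D3(BJ)/def2-SVP in the gas phase.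

Does the height depend on the method, with the geometries left untouched? The barrier in electronic energy above the reactant at its lowest located minimum in the gas phase, always with the saddle point and the minima on both sides as optimised at B3LYP-D3(BJ)/def2-SVP, comes to 35.4 kcal/mol at B3LYP-D3(BJ)/def2-SVP, 42.4 kcal/mol at PBE0-D3(BJ)/def2-SVP, 34.6 kcal/mol at ωB97X-D/6-311+G(d,p) and 33.0 kcal/mol at ωB97M-V/def2-TZVP. What remains is to set these against the method that made the geometries. Set against B3LYP-D3(BJ)/def2-SVP, PBE0-D3(BJ)/def2-SVP//B3LYP-D3(BJ)/def2-SVP raises the barrier, counted from the reactant at its lowest located minimum, by 7.0 kcal/mol, both in electronic energy in the gas phase. In the other comparison, set against B3LYP-D3(BJ)/def2-SVP, ωB97X-D/6-311+G(d,p)//B3LYP-D3(BJ)/def2-SVP moves the barrier, counted from the reactant at its lowest located minimum, by 0.7 kcal/mol, which counts as about the same, both in electronic energy in the gas phase.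

Where does the step lead? The path ends with a reaction energy in electronic energy between the minima at the two ends of the path at ωB97M-V/def2-TZVP//B3LYP-D3(BJ)/def2-SVP in the gas phase that comes to 18.4 kcal/mol. The geometry method yields a reaction energy in electronic energy between the minima at the two ends of the path at B3LYP-D3(BJ)/def2-SVP in the gas phase that comes to 26.0 kcal/mol. The products bring a reaction energy in electronic energy between the separate, relaxed molecules of the two sides at ωB97M-V/def2-TZVP//B3LYP-D3(BJ)/def2-SVP in the gas phase that comes to 20.5 kcal/mol. The blind forecast of 4.0 kcal/mol for the reaction energy in electronic energy between the separate, relaxed molecules of the two sides at ωB97M-V/def2-TZVP//B3LYP-D3(BJ)/def2-SVP in the gas phase lies 16.5 kcal/mol under the calculated value.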